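Let us start with what the forecaster has on the board: the drawn structures, the bonds that change, the level and the medium. It has no number from the calculation. The reaction as drawn is `CC(C)[N:6]=[N+:9]=[N-:7].C/[CH:1]=[CH:3]\[N+](=O)[O-]>>CC(C)[N:6]1[N:9]=[N:7][C@H:3]([N+](=O)[O-])[C@@H:1]1C`.

As drawn, from left to right, this step is a 1,3-dipolar cycloaddition of an azide to an alkene.

Partner A is `CC(C)[N:6]=[N+:9]=[N-:7]`, which bears N6, N7 and N9, and partner B is `C/[CH:1]=[CH:3]\[N+](=O)[O-]`, which bears C1 and C3. Reading the drawing, N6 carries the isopropyl group, N7 is the terminal nitrogen, and N9 lies between them. C1 bears the methyl group and C3 bears the nitro group. N6-C1 and N7-C3 form, and the product is a five-membered ring.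

Now let us follow the forecaster's thinking. The forecaster reasoned that the nitro group would polarize the double bond and make C1 the electrophilic end. The forecaster mistook N7 for the nucleophilic end, which in an azide is the substituted nitrogen, here N6, and pictured N7 attacking the nitro-bearing carbon C3 through what it wrongly took to be the better donor-acceptor contact. The forecaster expected N7-C3 to be the shorter and more developed forming bond at the transition state, while N6-C1 should stay longer with the isopropyl group on N6 and the methyl group on C1 in its path. The forecaster guessed a length for each of these two bonds. On the energy side, the forecaster reasoned that the nitro group should lower the barrier by shrinking the gap between the reacting orbitals. It expected the groups on both partners and the lost conjugation between the nitro group and the alkene to give part of that back. The forecaster judged that the barrier in electronic energy would be the balance of those two effects. The forecaster also reasoned that an exothermic ring closure with only partial bond formation would give a central transition state.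

We turn to the calculation. The optimised saddle point has a single imaginary frequency of 395i cm-1, and the path runs in one stage.

Let us take the bond from the substituted nitrogen to the methyl-bearing carbon. The computed structure has N6-C1 at 2.05 Å at the transition state. The forecast of 2.35 Å for N6-C1 came out 0.30 Å too long.

The other forming bond appears as N7-C3 at 2.18 Å. The forecast of 2.05 Å for N7-C3 came out 0.13 Å too short, which counts as a hit. N7-C3 at the transition state, 2.18 Å, is longer than N6-C1, 2.05 Å.

How far have these bonds come? To answer that we need a scale, and here bond orders are Wiberg bond orders in the IAO basis and charges are IAO charges, at B3LYP-D3(BJ)/def2-SVP. The two new contacts show N6-C1 with a bond order of 0.40 at the transition state and N7-C3 with a bond order of 0.33. The bonds of the old frameworks stand at N6-N9 with a bond order of 1.42, N9-N7 with a bond order of 2.12 and C1-C3 with a bond order of 1.44. N6-C1 stands at 41% of its change in bond order, and N7-C3 stands at 33% of its change in bond order. The forecast that N7-C3 would be the shorter and more developed forming bond does not hold. The two forming bonds have made 37% of their change in bond order on average. The blind forecast that the transition state would be central does not hold: this is an early transition state.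

That leaves the energies, and we fix our convention on the board: unless the sentence names something else, read every energy as electronic energy at ωB97M-V/def2-TZVP on geometries from B3LYP-D3(BJ)/def2-SVP in the gas phase and every barrier as measured from the separated molecules. Between the two ends of the drawn reaction lies a reaction energy of -30.0 kcal/mol at ωB97M-V/def2-TZVP//B3LYP-D3(BJ)/def2-SVP in the gas phase, in electronic energy, between the separate, relaxed molecules of the two sides.

What does it cost to bend each molecule into its saddle-point shape? For the azide, the calculation assigns an electronic distortion energy of partner A of 20.3 kcal/mol at B3LYP-D3(BJ)/def2-SVP in the gas phase. The nitroalkene comes in with an electronic distortion energy of partner B of 11.1 kcal/mol at B3LYP-D3(BJ)/def2-SVP in the gas phase. Bringing the two bent molecules into contact contributes an electronic interaction energy of -20.3 kcal/mol between the two distorted partners at the transition state at B3LYP-D3(BJ)/def2-SVP in the gas phase. The 20.3 kcal/mol of electronic energy to distort partner A, the 11.1 kcal/mol of electronic energy to distort partner B and the electronic interaction energy of -20.3 kcal/mol between them add up to the barrier of 11.1 kcal/mol in electronic energy above the separated molecules at B3LYP-D3(BJ)/def2-SVP in the gas phase.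

The climb we have been after is a 16.6 kcal/mol barrier at ωB97M-V/def2-TZVP//B3LYP-D3(BJ)/def2-SVP in the gas phase, in electronic energy, above the separated molecules. The blind forecast of 22.0 kcal/mol for the barrier in electronic energy above the separated molecules at ωB97M-V/def2-TZVP//B3LYP-D3(BJ)/def2-SVP in the gas phase came out 5.4 kcal/mol too high.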